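In `COC(=O)[C:3](C#N)=[N+:1]=[N-:2].FC(F)(F)[C:5]#[N:9]>>COC(=O)[C@:3]1(C#N)[N:1]=[N:2][N:9]=[C:5]1C(F)(F)F`, C3 carries an ester group and a cyano group beside the diazo unit N1 and N2, while C5 carries a trifluoromethyl group and is triply bonded to N9. As drawn, from left to right, this step is a 1,3-dipolar cycloaddition of a diazo compound to a cyano group. Two bonds form, C3-C5 and N2-N9, while C3-N1 drops to a single bond and C5-N9 to a double bond. In the product a ring of five atoms is closed, made up of C3, N1, N2, N9 and C5. The optimised saddle point has the s-cis shape: the non-reacting carbonyl group on C3 has its oxygen on the same side of its bond to C3 as the double bond C3-N1.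

How high does this saddle point stand? From which starting point is that height counted? And what becomes of the number when the geometries stay as they are and the level of theory changes?

A convention comes first: unless something else is named, barriers are counted from the separated molecules and given in electronic energy, in the gas phase, at ωB97M-V/def2-TZVP//B3LYP-D3(BJ)/def2-SVP. For the step as drawn, the calculation finds a barrier of 24.4 kcal/mol in electronic energy above the separated molecules at ωB97M-V/def2-TZVP//B3LYP-D3(BJ)/def2-SVP in the gas phase.

The two partners also form a complex at the reactant end of the path, and this minimum is a starting point of its own. Measured from it, the saddle point has a barrier of 28.3 kcal/mol in electronic energy above the complex of the two partners at ωB97M-V/def2-TZVP//B3LYP-D3(BJ)/def2-SVP in the gas phase. Both figures describe one structure, and the difference between them lies in the zero.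

The distance between the two zeros can also be read at the level that supplied the geometries. Counted from the complex of the two partners the barrier in electronic energy at B3LYP-D3(BJ)/def2-SVP in the gas phase is 5.8 kcal/mol higher than counted from the separated molecules. The depth of the complex is no sharp number here: in a double-zeta basis close partners borrow each other's basis functions, and that lowers both the complex and the transition state by a few kcal/mol against the separated molecules.

What does each level make of one and the same set of structures? Keeping the structures of the saddle point and of the minima on both sides as B3LYP-D3(BJ)/def2-SVP gave them, the barrier in electronic energy above the separated molecules in the gas phase is 19.7 kcal/mol at B3LYP-D3(BJ)/def2-SVP, 25.3 kcal/mol at B3LYP/6-31G(d), 18.0 kcal/mol at B3LYP-D3(BJ)/6-31G(d), 22.9 kcal/mol at PBE0-D3(BJ)/def2-TZVP and 24.4 kcal/mol at ωB97M-V/def2-TZVP.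

Three of these levels can also be set against the level of the geometries. With B3LYP-D3(BJ)/def2-SVP as the reference, B3LYP/6-31G(d)//B3LYP-D3(BJ)/def2-SVP gives a barrier, counted from the separated molecules, that is 5.6 kcal/mol higher, in electronic energy in the gas phase. Next in the series, with B3LYP-D3(BJ)/def2-SVP as the reference, B3LYP-D3(BJ)/6-31G(d)//B3LYP-D3(BJ)/def2-SVP gives a barrier, counted from the separated molecules, that is 1.7 kcal/mol lower, in electronic energy in the gas phase. For the last of the three, with B3LYP-D3(BJ)/def2-SVP as the reference, PBE0-D3(BJ)/def2-TZVP//B3LYP-D3(BJ)/def2-SVP gives a barrier, counted from the separated molecules, that is 3.2 kcal/mol higher, in electronic energy in the gas phase.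

Where does the step lead? Beyond the saddle point the path ends at the ring `COC(=O)[C@:3]1(C#N)[N:1]=[N:2][N:9]=[C:5]1C(F)(F)F`, in which C3 still carries the ester and cyano groups and C5 the trifluoromethyl group. The step has a reaction energy that comes to 7.1 kcal/mol in electronic energy between the minima at the two ends of the path at B3LYP-D3(BJ)/def2-SVP in the gas phase. The path shows a reaction energy that comes to 2.3 kcal/mol in electronic energy between the minima at the two ends of the path at ωB97M-V/def2-TZVP//B3LYP-D3(BJ)/def2-SVP in the gas phase.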